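In `Brc1ccc(-[c:10]2[n:8][n:1][cH:11][n:2][n:5]2)cc1` the six-membered ring holds four nitrogens and two carbons: C10 carries the bromophenyl group and stands between N5 and N8, while C11 carries a hydrogen and stands between N1 and N2. In `[CH:9]#[C:4]OC` the methoxy group sits on C4, and the terminal C9 carries a hydrogen. The reaction as drawn is `Brc1ccc(-[c:10]2[n:8][n:1][cH:11][n:2][n:5]2)cc1.CO[C:4]#[CH:9]>>CO[C:4]1=[CH:9][C@H:11]2[N:1]=[N:8][C@:10]1(c1ccc(Br)cc1)[N:5]=[N:2]2`. As drawn, from left to right, this step is a Diels-Alder reaction of an azine with an alkyne. Two bonds form, C10-C4 and C11-C9. In `CO[C:4]1=[CH:9][C@H:11]2[N:1]=[N:8][C@:10]1(c1ccc(Br)cc1)[N:5]=[N:2]2`, N5-N2, N8-N1 and C4-C9 are drawn as double bonds.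

From these structures the forecaster reasoned that the methoxy group would push electron density onto C9 and make it the nucleophilic end. It judged C11 to be open and exposed to the withdrawing nitrogens. C10 should be shielded by its aryl group, and that group should donate a little by conjugation. C11-C9 should therefore change before C10-C4, which was expected to lag. The forecaster concluded that one event would close both bonds without an intermediate, so that the path should run in one stage. The forecaster argued that the alkyne carbons would have to bend strongly out of linearity. It reasoned that the methoxy group and the nitrogen-rich ring would compensate through their polar pairing. It expected a central transition state.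

Here the level is B3LYP-D3(BJ)/def2-SVP in the gas phase, energies are told in electronic energy and a barrier is measured from the complex of the two partners, save where something else is named. The bond orders are of Wiberg's kind, in the IAO basis. The two bonds to watch on the climb are C10-C4 and C11-C9. 25% of the way along the stretch of the path in which the bonds change, the electronic energy at B3LYP-D3(BJ)/def2-SVP in the gas phase lies 18.5 kcal/mol above the complex of the two partners; C10-C4 measures 2.48 Å (bond order 0.12), C11-C9 measures 2.24 Å (0.20). Where does the transition state lie? 39% of the stretch of the path in which the bonds change lies before the transition state. For that saddle point the climb comes out as a barrier of 23.3 kcal/mol in electronic energy above the complex of the two partners at ωB97M-V/def2-TZVP//B3LYP-D3(BJ)/def2-SVP in the gas phase. The path's own profile has a barrier of 21.0 kcal/mol in electronic energy above the complex of the two partners at B3LYP-D3(BJ)/def2-SVP in the gas phase. The blind forecast of 17.0 kcal/mol for the barrier in electronic energy above the complex of the two partners at B3LYP-D3(BJ)/def2-SVP in the gas phase was 4.0 kcal/mol too low. How far have the forming bonds come at that point? The blind forecast that the transition state would be central does not hold: the two forming bonds have made 30% of their change in bond order at the transition state, on average: by that measure (under 40% early, over 60% late) it is early; where it lies on the way, in per cent of the stretch, is another measure. Do C10-C4 and C11-C9 change together or one after the other? The blind forecast that C11-C9 would change before C10-C4 along the path has the numbers leaning in its favour: they put C11-C9 ahead, though not by enough on every measure for a firm call. Taken bond by bond, C11-C9 has made half of its change by 47% of the stretch of the path in which the bonds change, and C10-C4 has made half of its change by 61% of that stretch. The blind forecast that the path would run in one stage holds: the path runs in one stage. On the descent, C10-C4 and C11-C9 are the distances to read again. 73% of the way along the stretch of the path in which the bonds change, the electronic energy at B3LYP-D3(BJ)/def2-SVP in the gas phase lies 1.5 kcal/mol below the complex of the two partners; C10-C4 measures 1.97 Å (bond order 0.64), C11-C9 measures 1.65 Å (0.87). At 73% of that stretch the path is not yet at its end: the energy there lies 33.8 kcal/mol above the minimum at the product end of the path. The calculation gives a reaction energy that comes to -35.3 kcal/mol in electronic energy between the minima at the two ends of the path at B3LYP-D3(BJ)/def2-SVP in the gas phase.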